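The forecaster thought first of a ring of six atoms, in which ethanol would hand over a hydrogen and its hydroxyl oxygen to the cumulated double bonds of the partner. The structures themselves set the task. The reactants are `N=[C:6]=[CH2:2]` and `[CH3:7][CH2:5][OH:4]`, and the products are `[CH2:7]=[CH2:5]` and `[H]/N=[C:6](\[OH:4])[CH3:2]`. Between the two sides C2-H7 forms and C6-O4 forms, while H7-C7 breaks and O4-C5 breaks. C7 and C5, joined by a single bond in ethanol, are the two carbons of ethylene in the product, and the C2-C6 double bond drops to a single bond.

The forecaster reasoned that the middle carbon of the cumulated system should take up an oxygen readily, and that the end carbon should be the natural place for a hydrogen. To the forecaster this match spoke for the cyclic arrangement. Against it the forecaster reasoned that a carbon-oxygen single bond and a plain methyl carbon-hydrogen bond would both have to be given up in one step, with nothing to weaken either. The barrier was therefore expected to lie above that of an ordinary ene-type addition and below that of simple homolysis.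

On the geometry, the forecaster reasoned that hydrogen should shift easily between two carbons, while the oxygen would have to approach a carbon that is still close to linear. It therefore expected the new bond to hydrogen to be only somewhat stretched from a normal bond at the saddle point, and it expected the new bond to oxygen to be the longer of the two. The forecaster pictured bond making and bond breaking as evenly advanced, and it guessed a central transition state.

Now the geometry of the saddle point. The calculation gives 1.98 Å for C2-H7 and 1.49 Å for C6-O4 and 1.15 Å for H7-C7 and 1.95 Å for O4-C5 at the transition state. To say how much bonding goes with these distances a definition is needed: by bond order is meant the Wiberg bond order in the IAO basis, by charge the IAO charge, at B3LYP-D3(BJ)/def2-SVP on the data set's geometries. For the two new bonds, the bond order of C2-H7 at the transition state, 0.14, is smaller than that of C6-O4, 0.81. For the two bonds that are given up, the bond order of O4-C5 at the transition state, 0.42, is smaller than that of H7-C7, 0.77. Put as shares of each bond's change, C2-H7 stands at 15% of its change in bond order at the transition state, and C6-O4 stands at 77% of its change in bond order. On the other pair, H7-C7 stands at 20% of its change in bond order, and O4-C5 stands at 57% of its change in bond order. Across the four, the four forming and breaking bonds have made 42% of their change in bond order on average. The calculation also gives a synchronicity of 0.61 at the transition state. The bond changes are thus less evenly advanced than the forecaster pictured, with the carbon-oxygen bonds ahead of the carbon-hydrogen bonds.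

The carbon skeleton takes part as well. The calculation gives a bond order of 1.21 for C7-C5 at the transition state and a bond order of 1.35 for C2-C6. The charges at the two ends of the new carbon-oxygen contact come out as a charge of -0.41 e on O4 and a charge of 0.30 e on C6.

The next question is how high the saddle point stands. A word on the convention: unless something else is named, an energy here is an electronic energy at B3LYP-D3/TZVP in the gas phase, and a barrier is counted from the separate reactants, each as the data set optimised it on its own. The energies are the RGD1 data set's own, at B3LYP-D3/TZVP; the set assigned the saddle point to this reaction with a trained classifier and reports no path followed from it at a DFT level; bond orders and charges are ours, at B3LYP-D3(BJ)/def2-SVP on the data set's geometries. The calculation gives a 52.4 kcal/mol barrier in electronic energy at B3LYP-D3/TZVP in the gas phase (above the separate reactants, each as the data set optimised it on its own). For the two sides of the step it gives a reaction energy of -19.6 kcal/mol in electronic energy at B3LYP-D3/TZVP in the gas phase (between the molecules of the two sides, each as the data set optimised it on its own). For the way back it gives a reverse barrier in electronic energy at B3LYP-D3/TZVP in the gas phase (above the separate products, each as the data set optimised it on its own) that comes to 72.0 kcal/mol.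

That leaves the four items of the forecast, one at a time. On the height of the barrier: the blind forecast of 48.0 kcal/mol for the barrier in electronic energy at B3LYP-D3/TZVP in the gas phase (above the separate reactants, each as the data set optimised it on its own) came out 4.4 kcal/mol too low. On the new bond to hydrogen: the blind forecast of 1.45 Å for C2-H7 at the transition state came out 0.53 Å too short. On the new bond to oxygen: the forecast of 1.95 Å for C6-O4 came out 0.46 Å too long. On the place of the saddle point between the two sides: the blind forecast that the transition state would be central holds: this is a central transition state.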